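How high is the pass between the two ends of `CC[C@H:5]1[CH:3]=[N:4][CH2:9]1>>CC/[CH:5]=[CH:3]\[N:4]=[CH2:9]`? The step drawn here, read from left to right, is a four-electron ring opening of a 1-azetine.

The reactant is a ring of four atoms. C3 and N4 are joined by the double bond, the ethyl group sits on C5, and C9 is a methylene carbon bonded to N4 and C5. The ethyl group therefore stands on one end of the bond that has to break, while the other end carries only hydrogens. Reading across the arrow, C5-C9 breaks, C5-C3 rises to a double bond, N4-C9 rises to a double bond, and C3-N4 drops to a single bond. The drawing alone leaves the saddle point open: how long is C5-C9 there? The optimised structures have C5-C9 measuring 1.56 Å at the reactant end of the path and C5-C9 measuring 2.15 Å at the transition state.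

A length alone leaves the other three bonds open. Here, charges are IAO charges and bond orders are Wiberg bond orders in the IAO basis, at B3LYP-D3(BJ)/def2-SVP. How far has each bond come at the top of the pass? The bond being broken shows a C5-C9 bond order of 0.58 at the transition state, and C5-C9 stands at 44% of its change in bond order. The remaining three stand at a C3-N4 bond order of 1.59, a C5-C3 bond order of 1.32 and an N4-C9 bond order of 1.36. This is a central transition state. The path runs in one stage.

Does charge move between the two carbons of the breaking bond? The calculation places -0.14 e on C5 at the reactant end of the path and -0.18 e on C5 at the transition state. At the other end of the bond stand -0.13 e on C9 at the reactant end of the path and -0.11 e on C9 at the transition state.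

That leaves the height of the pass and the end of the path. Energies here follow one convention: barriers are counted from the minimum at the reactant end of the path; unless something else is named they are given in electronic energy, in the gas phase, at ωB97M-V/def2-TZVP//B3LYP-D3(BJ)/def2-SVP. For this ring opening, the calculation gives a barrier of 41.1 kcal/mol in electronic energy above the minimum at the reactant end of the path at ωB97M-V/def2-TZVP//B3LYP-D3(BJ)/def2-SVP in the gas phase. The step closes with a reaction energy of -1.9 kcal/mol in electronic energy between the minima at the two ends of the path at ωB97M-V/def2-TZVP//B3LYP-D3(BJ)/def2-SVP in the gas phase.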